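Start with the drawing: `O=[N+]([O-])c1cccc([C:8]#[N+:7][O-:6])c1.C[C:5]#[CH:9]>>C[c:5]1[o:6][n:7][c:8](-c2cccc([N+](=O)[O-])c2)[cH:9]1`. On the left, C8 carries a benzene ring with a nitro group meta to it, and C8 is joined to N7, which is joined to O6. In the alkyne, C5 carries a methyl group and C9 carries a hydrogen.

The step drawn here, read from left to right, is a 1,3-dipolar cycloaddition of a nitrile oxide to an alkyne. C8-C9 and O6-C5 are the new bonds, and the product holds a ring of five atoms, with the methyl group on C5 and the nitrophenyl ring on C8.

From these structures alone, how high should the climb be? The forecaster reasoned that the nitro group would make C8 a little more electrophilic. It judged that help to be small with this alkyne as the partner. The forecaster expected the lost conjugation between the benzene ring and the dipole to add a little to the barrier. The end of the step would need a guess of its own. The forecaster reasoned that two pi bonds would give way to two new single bonds. It expected the aromatic ring of the product to add to that gain. It also expected the conjugation between C8 and the benzene ring to stay in the product.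

Now to the climb itself. What follows is electronic energy at ωB97M-V/def2-TZVP on geometries from B3LYP-D3(BJ)/def2-SVP in the gas phase, with each barrier counted from the separated molecules, wherever nothing else is named. The two molecules face a barrier of 14.2 kcal/mol at ωB97M-V/def2-TZVP//B3LYP-D3(BJ)/def2-SVP in the gas phase, in electronic energy, above the separated molecules. As for the height of the climb, the blind forecast of 12.0 kcal/mol for the barrier in electronic energy above the separated molecules at ωB97M-V/def2-TZVP//B3LYP-D3(BJ)/def2-SVP in the gas phase was 2.2 kcal/mol too low.

That number depends on where the count begins. The reactant end of the path is a complex of the two partners, a minimum that serves as a starting point of its own. Seen from there, the saddle point carries a barrier of 19.0 kcal/mol at ωB97M-V/def2-TZVP//B3LYP-D3(BJ)/def2-SVP in the gas phase, in electronic energy, above the complex of the two partners. Counted from the complex of the two partners the barrier in electronic energy at B3LYP-D3(BJ)/def2-SVP in the gas phase is 7.1 kcal/mol higher than counted from the separated molecules. Keep basis-set superposition in mind: with a double-zeta basis, partners that sit close use each other's basis functions, so the complex and the saddle point both come out a few kcal/mol too low relative to the separated molecules.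

The next thing to vary is the level of theory, with the geometries left untouched. The barrier in electronic energy above the separated molecules in the gas phase, always with the saddle point and the minima on both sides as optimised at B3LYP-D3(BJ)/def2-SVP, comes to 9.8 kcal/mol at B3LYP-D3(BJ)/def2-SVP, 13.2 kcal/mol at B3LYP/6-31G(d), 13.4 kcal/mol at M06-2X/6-31G(d), 16.0 kcal/mol at ωB97X-D/def2-TZVP and 14.2 kcal/mol at ωB97M-V/def2-TZVP. Three shifts can then be read one by one. To begin, with B3LYP-D3(BJ)/def2-SVP as the reference, B3LYP/6-31G(d)//B3LYP-D3(BJ)/def2-SVP gives a barrier, counted from the separated molecules, that is 3.4 kcal/mol higher, in electronic energy in the gas phase. Then, with B3LYP-D3(BJ)/def2-SVP as the reference, M06-2X/6-31G(d)//B3LYP-D3(BJ)/def2-SVP gives a barrier, counted from the separated molecules, that is 3.6 kcal/mol higher, in electronic energy in the gas phase. And with B3LYP-D3(BJ)/def2-SVP as the reference, ωB97X-D/def2-TZVP//B3LYP-D3(BJ)/def2-SVP gives a barrier, counted from the separated molecules, that is 6.2 kcal/mol higher, in electronic energy in the gas phase.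

Solvent comes last. Going from the gas phase to a conductor-like polarizable continuum model of toluene at B3LYP-D3(BJ)/def2-SVP, in electronic energy, raises the barrier, counted from the separated molecules, by 1.2 kcal/mol, and going from the gas phase to the SMD (solvation model based on density) continuum model of toluene at B3LYP-D3(BJ)/def2-SVP, in electronic energy, raises the barrier, counted from the separated molecules, by 1.6 kcal/mol. For the other solvent, going from the gas phase to a conductor-like polarizable continuum model of acetonitrile at B3LYP-D3(BJ)/def2-SVP, in electronic energy, raises the barrier, counted from the separated molecules, by 2.3 kcal/mol, and going from the gas phase to the SMD (solvation model based on density) continuum model of acetonitrile at B3LYP-D3(BJ)/def2-SVP, in electronic energy, raises the barrier, counted from the separated molecules, by 2.1 kcal/mol.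

What remains is where the step leads. The path ends with a reaction energy of -82.8 kcal/mol at ωB97M-V/def2-TZVP//B3LYP-D3(BJ)/def2-SVP in the gas phase, in electronic energy, between the minima at the two ends of the path. The same path shows a reaction energy of -76.7 kcal/mol at B3LYP-D3(BJ)/def2-SVP in the gas phase, in electronic energy, between the minima at the two ends of the path. The calculation also reaches a reaction energy of -87.7 kcal/mol at ωB97M-V/def2-TZVP//B3LYP-D3(BJ)/def2-SVP in the gas phase, in electronic energy, between the separate, relaxed molecules of the two sides. The blind forecast of -65.0 kcal/mol for the reaction energy in electronic energy between the separate, relaxed molecules of the two sides at ωB97M-V/def2-TZVP//B3LYP-D3(BJ)/def2-SVP in the gas phase was 22.7 kcal/mol too high.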